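`O=[S@:6](c1cccc(Cl)c1)[O:2][CH2:4][CH:1]=[CH2:5]>>O=[S:6](c1cccc(Cl)c1)([CH2:5][CH:1]=[CH2:4])=[O:2]`

`COc1cccc([S@@:6](=O)[O:2][CH2:4][CH:1]=[CH2:5])c1>>COc1cccc([S:6](=O)([CH2:5][CH:1]=[CH2:4])=[O:2])c1`

Taken from left to right as drawn, each of the two reactions is a [2,3] rearrangement of an allyl sulfinate to an allyl sulfone.

Only one thing separates the two structures: the 3-chlorophenyl member has a chlorine atom on the aromatic ring where the 3-methoxyphenyl member has a methoxy group. On the left-hand side of each reaction stands the allyl sulfinate: S6 carries the ring, a doubly bonded oxygen and O2, O2 is bonded to the methylene carbon C4, C4 to C1, and C1 to the terminal alkene carbon C5. On the right-hand side stands the allyl sulfone: S6 carries the ring and two doubly bonded oxygens, one of them O2, and the allyl chain is attached to S6 through C5, with C4 as the terminal alkene carbon. Both members make the same bond changes. C5-S6 forms and C4-O2 breaks. C5-C1 drops to a single bond, C1-C4 rises to a double bond, and O2-S6 rises to a double bond. The changed group sits at the same place on both sides of each reaction: on the ring carbon meta to the carbon bonded to S6. It stands on none of the atoms whose bonds change and next to none of them; three ring carbons lie between it and S6.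

Reactants and products keep the structures optimised at B3LYP-D3(BJ)/def2-SVP, at whichever level their energy is computed; right-hand side less left-hand side, taken between the reactant and the product, each at its lowest located minimum: that is either member's reaction energy; neither the kind of energy nor the medium changes: each number is an electronic reaction energy in the gas phase; two reaction energies within 1.0 kcal/mol of each other are too close to call; otherwise the more negative one is named as the lower.

At B3LYP-D3(BJ)/def2-SVP the reaction energy of the 3-chlorophenyl member is 4.7 kcal/mol and that of the 3-methoxyphenyl member 1.4 kcal/mol; the 3-methoxyphenyl member's reaction energy is the lower of the two, by 3.3 kcal/mol.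

Taken at B3LYP-D3(BJ)/def2-TZVP, the reaction energy is -9.7 kcal/mol in the 3-chlorophenyl member's case and -12.3 kcal/mol in the 3-methoxyphenyl member's; the two differ by 2.6 kcal/mol, with the 3-methoxyphenyl member the lower.

The 3-methoxyphenyl member's reaction energy less the 3-chlorophenyl member's equals the energy of an exchange on paper, in which the 3-methoxyphenyl member's reaction runs forwards and the 3-chlorophenyl member's backwards.

The shifts from B3LYP-D3(BJ)/def2-SVP to B3LYP-D3(BJ)/def2-TZVP are -14.4 kcal/mol (the 3-chlorophenyl member) and -13.7 kcal/mol (the 3-methoxyphenyl member); the difference between the two changes by 0.7 kcal/mol, from -3.3 kcal/mol to -2.6 kcal/mol.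

From 66 reactions of this class 98 pairs were formed and counted: a pair's difference changes by a median of 0.4 kcal/mol, against 14.0 kcal/mol for a reaction energy alone, both as sizes; in eight pairs out of ten the change is 0.8 kcal/mol or less; of 62 pairs with a lower member at B3LYP-D3(BJ)/def2-SVP, that member is still the lower at B3LYP-D3(BJ)/def2-TZVP in 54, the other one in none, and the call is too close in 8; this pair was itself counted for the class.

Looking ahead to the next pair of this class, carry the difference at B3LYP-D3(BJ)/def2-SVP over unchanged; eight times out of ten the difference at B3LYP-D3(BJ)/def2-TZVP lies within 0.8 kcal/mol of that; of the 62 ranked pairs the ranking survives in 54; one reaction energy alone shifts by 14.0 kcal/mol in the median, at least double the 0.4 kcal/mol of a difference; the counts compare one setting with the other and give no verdict on either level.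

Carried over unchanged, this pair's difference would be off by 0.7 kcal/mol, within the 0.8 kcal/mol allowed; at B3LYP-D3(BJ)/def2-SVP as at B3LYP-D3(BJ)/def2-TZVP, the lower reaction energy belongs to the 3-methoxyphenyl member.

How often such an estimate holds was counted on some computed cases of the class; for further cases it may hold less often.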